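Two new bonds have to form in `C/[CH:8]=[N+:6](/C)[O-:1].CO[CH:4]=[CH2:3]>>CO[C@H:4]1[C@@H:8](C)[N:6](C)[O:1][CH2:3]1`: C8-C4 and O1-C3. C8-N6 drops to a single bond, and C4-C3 drops to a single bond. O1, N6, C8, C4 and C3 then stand in one ring of five atoms, with the methoxy group on C4 and a methyl group on C8. The step drawn here, read from left to right, is a 1,3-dipolar cycloaddition of a nitrone to an alkene. The saddle point in question is the exo one.

Before anyone quotes a barrier for it, three things have to be known. How high is that saddle point? Above what is its height counted? And does the figure stay put when the level of theory changes on the same structures? A bare number leaves all three open. The terms of the count come ahead of the figure: what follows is electronic energy at ωB97M-V/def2-TZVP on geometries from B3LYP-D3(BJ)/def2-SVP in the gas phase, with each barrier counted from the separated molecules, wherever nothing else is named. On those terms the calculation arrives at a barrier of 23.8 kcal/mol above the separated molecules, in electronic energy at ωB97M-V/def2-TZVP//B3LYP-D3(BJ)/def2-SVP in the gas phase.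

Is that the barrier, then? The count began from molecules held apart, and that is one starting point. The same saddle point also carries a barrier of 29.7 kcal/mol above the complex of the two partners, in electronic energy at ωB97M-V/def2-TZVP//B3LYP-D3(BJ)/def2-SVP in the gas phase. How far apart do the two zeros lie at the level of the geometries themselves? Counted from the complex of the two partners the barrier in electronic energy at B3LYP-D3(BJ)/def2-SVP in the gas phase is 8.8 kcal/mol higher than counted from the separated molecules. One caution: in a basis of this size each partner borrows the other's basis functions once the two are close, which lowers the complex and the transition state by a few kcal/mol against the separated molecules (basis-set superposition).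

Now the level of theory. Here the structures stay fixed and only the method behind the energy changes. On the geometries optimised at B3LYP-D3(BJ)/def2-SVP, the saddle point's and those of the minima on both sides, the barrier in electronic energy above the separated molecules in the gas phase comes to 17.7 kcal/mol at B3LYP-D3(BJ)/def2-SVP, 23.7 kcal/mol at B3LYP-D3(BJ)/def2-TZVP, 18.3 kcal/mol at M06-2X/6-31G(d), 25.9 kcal/mol at ωB97X-D/def2-TZVP and 23.8 kcal/mol at ωB97M-V/def2-TZVP. What does each change amount to by itself, measured against the level that made the geometries? In electronic energy in the gas phase, the change from B3LYP-D3(BJ)/def2-SVP to B3LYP-D3(BJ)/def2-TZVP//B3LYP-D3(BJ)/def2-SVP raises the barrier, counted from the separated molecules, by 6.0 kcal/mol. Next, in electronic energy in the gas phase, the change from B3LYP-D3(BJ)/def2-SVP to M06-2X/6-31G(d)//B3LYP-D3(BJ)/def2-SVP moves the barrier, counted from the separated molecules, by 0.6 kcal/mol: the two values count as about the same. Then, in electronic energy in the gas phase, the change from B3LYP-D3(BJ)/def2-SVP to ωB97X-D/def2-TZVP//B3LYP-D3(BJ)/def2-SVP raises the barrier, counted from the separated molecules, by 8.2 kcal/mol.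

Where does the step lead once the saddle point is passed? The far end of the path needs the same care with its terms. The step has a reaction energy of -12.7 kcal/mol between the minima at the two ends of the path, in electronic energy at B3LYP-D3(BJ)/def2-SVP in the gas phase. The path ends with a reaction energy of -18.4 kcal/mol between the minima at the two ends of the path, in electronic energy at ωB97M-V/def2-TZVP//B3LYP-D3(BJ)/def2-SVP in the gas phase.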